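`COC(=O)[C:6]1([O:4][C:9](SC)=[S:1])CC[CH2:5]1`

The first thought on seeing the structures concerned the thiocarbonyl sulfur S1, and the structures are these: `COC(=O)[C:6]1([O:4][C:9](SC)=[S:1])CC[CH2:5]1>>COC(=O)[C:6]1=[CH:5]CC1.CS[C:9](=[O:4])[SH:1]`. The forecaster reasoned that S1 would serve as an internal base and pull H5 off C5 in the same step that cleaves C6-O4.

The drawing can be read without any calculation. C6 is a carbon of a four-membered ring and bears the ester group and O4. O4 is bonded to C9, which also carries S1 and a methylthio group. C5 is the ring neighbour of C6 and holds H5. H5-S1 forms, while H5-C5 and C6-O4 break. C5-C6 rises to a double bond inside the ring, O4-C9 rises to a double bond, and C9-S1 drops to a single bond. The step drawn here, read from left to right, is a Chugaev elimination.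

In the forecaster's view two features would fix the barrier. The forecaster expected a partial positive charge to build at C6 as the carbon-oxygen bond lengthened. The forecaster reasoned that alkyl substitution should help that charge and that the ester group should oppose it. It concluded that the two effects would roughly cancel and that C6 would behave like an ordinary tertiary centre. The forecaster argued that the ring would have to flatten on its way to the cyclobutene. That cost should lift the barrier above what an open-chain counterpart would need. The forecaster inferred its barrier from these two features.

For the geometry, the forecaster expected C6-O4 to be stretched well beyond a single bond and yet to remain unbroken. The forecaster pictured H5-C5 as moderately extended, with H5 roughly midway toward S1. It reasoned that breaking and forming would have come equally far, and it concluded that the transition state would be central.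

Energies come next. The level is PBE0-D3(BJ)/def2-TZVP//B3LYP-D3(BJ)/def2-SVP in the gas phase, the energies are given in electronic energy and a barrier is counted from the reactant at its lowest located minimum, unless something else is named. In the calculation, the barrier in electronic energy above the reactant at its lowest located minimum in the gas phase, always with the saddle point and the minima on both sides as optimised at B3LYP-D3(BJ)/def2-SVP, comes to 36.0 kcal/mol at B3LYP-D3(BJ)/def2-SVP, 36.0 kcal/mol at B3LYP/6-31G(d), 36.0 kcal/mol at B3LYP-D3(BJ)/6-31G(d), 46.1 kcal/mol at M06-2X/def2-TZVP and 38.1 kcal/mol at PBE0-D3(BJ)/def2-TZVP. The blind forecast of 37.0 kcal/mol for the barrier in electronic energy above the reactant at its lowest located minimum at PBE0-D3(BJ)/def2-TZVP//B3LYP-D3(BJ)/def2-SVP in the gas phase was 1.1 kcal/mol too low, which counts as a hit. For the step as a whole, the calculation arrives at a 15.7 kcal/mol reaction energy in electronic energy between the separate, relaxed molecules of the two sides at PBE0-D3(BJ)/def2-TZVP//B3LYP-D3(BJ)/def2-SVP in the gas phase.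

The migrating hydrogen is the next question. The optimised structures have H5-C5 at 1.09 Å at the reactant end of the path and H5-C5 at 1.21 Å at the transition state. The forecast of 1.38 Å for H5-C5 was 0.17 Å too long. Its arrival at sulfur is described by H5-S1 at 1.85 Å and H5-S1 at 1.35 Å at the product end of the path.

The carbon-oxygen bond is the other bond that breaks. Its computed geometry has C6-O4 at 1.43 Å at the reactant end of the path and C6-O4 at 2.12 Å at the transition state. The forecast of 2.05 Å for C6-O4 was 0.07 Å too short, which counts as a hit.

How far each bond has come needs a measure of its own. By bond order is meant the Wiberg bond order in the IAO basis, by charge the IAO charge, at B3LYP-D3(BJ)/def2-SVP. The saddle point carries an H5-S1 bond order of 0.28 at the transition state, an H5-C5 bond order of 0.63 and a C6-O4 bond order of 0.26. The ring and the departing fragment carry a C5-C6 bond order of 1.26, an O4-C9 bond order of 1.51 and a C9-S1 bond order of 1.28. At the oxygen, the calculation sets O4 with a charge of -0.29 e at the reactant end of the path beside O4 with a charge of -0.43 e at the transition state.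

In terms of progress, C6-O4 has covered 71% of the way to its product bond order, H5-C5 has covered 33% of the way to its product bond order and H5-S1 has covered 28% of the way to its product bond order. At the transition state, C6-O4 is further along than H5-C5, and at the transition state, H5-C5 and H5-S1 are about equally far along. The guess that breaking and forming would have come equally far does not hold for C6-O4, whose breaking runs ahead of the forming of H5-S1. The path has a single stage. The three forming and breaking bonds have made 44% of their change in bond order on average at the transition state. The blind forecast that the transition state would be central holds: the transition state is central.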